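Which bonds must be made and broken in `COC(=O)C[N+:9]([CH-:2][CH:4]=[CH2:6])=[CH2:5]>>COC(=O)C[N:9]1[CH:2]=[CH:4][CH2:6][CH2:5]1`, and how high is the barrier of this step?

As drawn, from left to right, this step is a 1,5-electrocyclisation of a C-vinyl azomethine ylide.

C5-C6 forms. No bond of the drawn reactant breaks outright; the other changes are changes of bond order. N9-C5 drops to a single bond. C4-C6 drops to a single bond. C2-C4 rises to a double bond.

The reactant is neutral overall and carries two formal charges: plus on N9 and minus on C2. N9 has three neighbours. It is joined to C5 by a double bond, to C2 by a single bond, and to the methylene carbon of a side chain that ends in the methyl ester group. C5 is a methylene end with two hydrogens. C2 bears one hydrogen and is joined by a single bond to C4. C4 also bears one hydrogen and is joined by a double bond to C6, another methylene end with two hydrogens. The atoms C5, N9, C2, C4 and C6 thus form an open chain of five atoms, and its two ends are the carbons that have to meet. Neither end bears anything but hydrogen, and C2 and C4 bear no group either. The one substituent on the chain stands on N9.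

The product is a neutral five-membered ring closed by the new C5-C6 bond. Its double bond lies between C2 and C4, both formal charges are gone, and N9 is now a ring nitrogen that bears the ester side chain.

Both barriers are electronic energies in the gas phase, counted from the reactant at its lowest located minimum, on geometries from B3LYP-D3(BJ)/def2-SVP.

Between B3LYP-D3(BJ)/def2-SVP and ωB97M-V/def2-TZVP this step's barrier moves by -1.3 kcal/mol: from 10.8 kcal/mol to 9.5 kcal/mol.

Among the 93 steps of its class computed alike the median move is -1.6 kcal/mol; between -1.9 kcal/mol and -0.6 kcal/mol lie eight of ten: this step lies inside that span.

In eight of ten or more of these steps the class's median, added to the barrier at B3LYP-D3(BJ)/def2-SVP, gave the barrier at ωB97M-V/def2-TZVP to within 1.0 kcal/mol: on a next step of the class computed alike allow for that much.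

For this step the sum is 9.2 kcal/mol and the barrier at ωB97M-V/def2-TZVP 9.5 kcal/mol: 0.3 kcal/mol apart, within the allowance; without the median added the miss is 1.3 kcal/mol; this step is one of the 93 steps counted.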